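`C[C:1](=O)[CH:6](C)[C:2](=O)[NH2:3]`

C1-N3 has to be made, and C6-C1 and C2-N3 have to be broken, in `C[C:1](=O)[CH:6](C)[C:2](=O)[NH2:3]>>C[CH:6]=[C:2]=O.C[C:1](=O)[NH2:3]`. The bonds that change in this step: a carbon-nitrogen bond forms, a carbon-carbon bond breaks, a carbon-nitrogen bond breaks and a carbon-carbon single bond becomes a double bond; the members of its class, steps that start from one molecule, drawn from two public data sets and recomputed here, share this pattern. Of a structure only the changing bonds, and which of them have an atom in common, decide on membership; 10 non-hydrogen atoms is the largest member's size.

What is the starting molecule? It is one open-chain beta-keto amide. C6 is its central carbon: it bears a methyl group and a hydrogen, and it joins the two carbonyl carbons. C1 is the ketone carbon, with a methyl group and a carbonyl oxygen. C2 is the amide carbon, with a carbonyl oxygen and N3, and N3 carries two hydrogens.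

What comes out of it? The chain gives two molecules. One is acetamide, and what is new in it is at C1, which now bears N3 in place of C6. The other is methylketene, and what is new in it is at C6 and C2: C6-C2 rises to a double bond, and C2 now has two neighbours, C6 and its oxygen.

Which atoms take part at the saddle point? There the reacting atoms C1, C6, C2 and N3 form a ring of four atoms.

On geometries from B3LYP-D3(BJ)/def2-SVP throughout: electronic energies in the gas phase, with barriers from the minimum at the reactant end of the path. At B3LYP-D3(BJ)/def2-SVP this step's barrier is 60.5 kcal/mol, at ωB97M-V/def2-TZVP 63.8 kcal/mol: a move by +3.3 kcal/mol. In its class, 419 steps computed alike, the same change comes to +3.8 kcal/mol in the median and to between +0.7 kcal/mol and +7.7 kcal/mol in eight of ten: this step lies inside that span. The class's median move, +3.8 kcal/mol, is smaller than the allowance, so it is the allowance that counts; take the barrier at B3LYP-D3(BJ)/def2-SVP of a next step computed alike and add the median of its class; the barrier at ωB97M-V/def2-TZVP should lie within 3.9 kcal/mol of that: of the steps counted, eight of ten or more bear that out. If nothing is added, this step's barrier at B3LYP-D3(BJ)/def2-SVP is 3.3 kcal/mol off the one at ωB97M-V/def2-TZVP; with the median added the sum reads 64.3 kcal/mol and misses by 0.5 kcal/mol: within the allowance. This step belongs to the 419 steps counted.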